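Look at `C/[N+:7]([O-:1])=[CH:2]/c1ccc(F)cc1.[CH:9]#[CH:8]>>C[N:7]1[O:1][CH:8]=[CH:9][C@H:2]1c1ccc(F)cc1` and start with the bonds that have to be made: C2-C9 and O1-C8, two new bonds between the two molecules. On top of those, C2-N7 drops to a single bond and the triple bond C9-C8 drops to a double bond. The step drawn here, read from left to right, is a 1,3-dipolar cycloaddition of a nitrone to an alkyne.

Now read the structures with me. On the left, N7 carries a methyl group and the formal positive charge, O1 carries the formal negative charge, and C2 holds one hydrogen and the fluorophenyl group. The alkyne brings C8 and C9, each with one hydrogen. On the right, N7, O1, C8, C9 and C2 are joined in a ring of five atoms, with the methyl group still on N7 and the fluorophenyl group still on C2. So you can see where each end of the alkyne goes: C8 to O1 and C9 to C2. The formal charges drawn on N7 and O1 are gone in the ring.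

You need two conventions for the numbers. What follows is electronic energy at B3LYP-D3(BJ)/def2-SVP in the gas phase wherever nothing else is named, with each barrier counted from the complex of the two partners. Bond orders are Wiberg bond orders in the IAO basis and charges are IAO charges. The path has a single stage.

Walk along with me from the reactant end. Keep your eye on C2-C9 and O1-C8. 26% into the stretch of the path in which the bonds change, the electronic energy at B3LYP-D3(BJ)/def2-SVP in the gas phase stands at 16.8 kcal/mol above the complex of the two partners; C2-C9 is 2.35 Å long (bond order 0.19), O1-C8 is 2.19 Å long (0.21).

Where does the transition state lie? The transition state lies at 39% of the stretch of the path in which the bonds change.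

How high does that saddle point stand? There you have an 18.9 kcal/mol barrier in electronic energy above the complex of the two partners at B3LYP-D3(BJ)/def2-SVP in the gas phase. Beside it stands a 21.0 kcal/mol barrier in electronic energy above the complex of the two partners at ωB97M-V/def2-TZVP//B3LYP-D3(BJ)/def2-SVP in the gas phase.

How far have the bond changes come at the transition state? Judged by how far the bond changes have come at the transition state, 32% on average (under 40% early, over 60% late), the transition state is early; the per cent of the stretch says where it lies on the way, which is another measure.

Go on past the transition state to the same two bonds, C2-C9 and O1-C8. 97% into the stretch of the path in which the bonds change, the electronic energy at B3LYP-D3(BJ)/def2-SVP in the gas phase stands at 29.9 kcal/mol below the complex of the two partners; C2-C9 is 1.59 Å long (bond order 0.94), O1-C8 is 1.43 Å long (1.00).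

The point at 97% of that stretch is not the path's end: its energy stands 7.7 kcal/mol above the minimum at the product end of the path. For the step as a whole, you have a -37.6 kcal/mol reaction energy in electronic energy between the minima at the two ends of the path at B3LYP-D3(BJ)/def2-SVP in the gas phase.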